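`CC(=O)OC[C:8]#[N+:9][N-:1][C:3](C)=[O:5]`

An acetoxymethyl group sits on C8, and an acetyl unit, made of C3 with its methyl group and O5, sits on N1 in `CC(=O)[N-][N+]#CCOC(C)=O`; the step is drawn as `CC(=O)OC[C:8]#[N+:9][N-:1][C:3](C)=[O:5]>>CC(=O)OC[c:8]1[o:5][c:3](C)[n:1][n:9]1`. As drawn, from left to right, this step is a ring closure of an N-acyl nitrile imine to a 1,3,4-oxadiazole. Five atoms in a row make up the chain that carries the changes: C8, N9, N1, C3 and O5. C8 is joined to N9 by a triple bond, and its one other neighbour is the methylene carbon of the side chain. N9 bears a formal positive charge and N1 a formal negative charge; these two nitrogen atoms are directly bonded, and the molecule is neutral overall. N1 is joined to C3 by a single bond, and C3 carries the methyl group and a double bond to O5. No hydrogen stands on any of the five atoms. The two ends of the chain are C8 and O5, and the one new bond joins them: C8-O5 forms. No bond breaks as drawn. The other changes are changes of order along the chain. C3-O5 drops to a single bond, N1-C3 gains double-bond character, and C8-N9 gives up its triple bond and becomes a ring bond. The ester group of the side chain has the same bonds on both sides of the arrow. The product, `CC(=O)OC[c:8]1[n:9][n:1][c:3](C)[o:5]1`, holds a new five-membered ring in which O5 stands between C3 and C8; it has no formal charges, C8 bears the acetoxymethyl group and C3 bears the methyl group. Both barriers count from the reactant at its lowest located minimum, at B3LYP-D3(BJ)/def2-SVP in the gas phase, with geometries and harmonic frequencies of that level; in this class one molecule passes through the saddle point. Zero-point energy is what a molecule's vibrations keep at absolute zero; a barrier takes in its change from starting point to saddle point. The barrier goes from 6.2 kcal/mol in electronic energy to 5.7 kcal/mol with zero-point energy: by -0.5 kcal/mol. Four in five of 97 counted reactions of the class show a correction from -0.5 kcal/mol to -0.3 kcal/mol, median -0.4 kcal/mol. What to try on a further reaction of the class: take off 0.4 kcal/mol, allow a margin of 0.1 kcal/mol; at least four cases in five stayed inside that. 6.2 kcal/mol less 0.4 kcal/mol leaves 5.8 kcal/mol; computed: 5.7 kcal/mol; the gap, 0.1 kcal/mol, lies inside the margin.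

How often such an estimate holds was counted on some computed cases of the class; for further cases it may hold less often.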